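The forecaster thought at once of the tetrazole ring in the step `C[c:4]1[n:8][n:6][n:3](C(F)(F)F)[n:2]1>>C[C:4]#[N+:2][N-:3]C(F)(F)F.[N:8]#[N:6]`. As drawn, from left to right, this step is a loss of dinitrogen from a 2,5-disubstituted tetrazole to a nitrile imine. The ring carries a methyl group on C4 and a trifluoromethyl group on N3, and its atoms run C4, N8, N6, N3, N2 and back to C4. C4-N8 and N3-N6 break, N6 and N8 leave as dinitrogen, and C4, N2 and N3 stay joined in the nitrile imine. The drawn nitrile imine has a triple bond between C4 and N2, a formal positive charge on N2 and a formal negative charge on N3. In the drawn dinitrogen, N6 and N8 are joined by a triple bond.

The forecaster pictured one motion in which both ring bonds would open together. It reasoned that no new bond would appear in this direction, so that the whole cost would lie in giving up the two ring sigma bonds. It argued that the incipient triple bonds in the two products would repay that cost only in part. The forecaster judged that the two substituents should modulate the height of the barrier only mildly. It thought that the methyl group on C4 would slightly stabilise the carbon end of the nitrile imine. It thought that the trifluoromethyl group on N3 would weaken the lone-pair delocalisation of the dipole and would also make the ring somewhat easier to break. The forecaster concluded that these effects would roughly cancel. For the geometry, the forecaster expected a concerted but asynchronous transition state. It reasoned that C4-N8 would be the weaker partner because C4 should gain the most from its triple bond to N2. It expected C4-N8 to be stretched further than N3-N6, with both bonds well beyond their ring values. The forecaster assumed that the reaction would be only modestly uphill in electronic energy, and it concluded that the transition state should sit near the middle of the path.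

The height of the path is the first question. The level is PBE0-D3(BJ)/def2-TZVP//B3LYP-D3(BJ)/def2-SVP in the gas phase and the energies are given in electronic energy, unless something else is named; a barrier is counted from the minimum at the reactant end of the path. The calculation gives a barrier of 36.8 kcal/mol in electronic energy above the minimum at the reactant end of the path at PBE0-D3(BJ)/def2-TZVP//B3LYP-D3(BJ)/def2-SVP in the gas phase. The blind forecast of 40.0 kcal/mol for the barrier in electronic energy above the minimum at the reactant end of the path at PBE0-D3(BJ)/def2-TZVP//B3LYP-D3(BJ)/def2-SVP in the gas phase was 3.2 kcal/mol too high. The step as a whole comes with a 12.9 kcal/mol reaction energy in electronic energy between the minima at the two ends of the path at PBE0-D3(BJ)/def2-TZVP//B3LYP-D3(BJ)/def2-SVP in the gas phase.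

The geometry of the ring is the next matter. The optimised structures have a C4-N8 distance of 1.37 Å at the reactant end of the path and a C4-N8 distance of 1.75 Å at the transition state. The forecast of 2.15 Å for C4-N8 was 0.40 Å too long. The other breaking bond of the ring shows an N3-N6 distance of 1.34 Å at the reactant end of the path and an N3-N6 distance of 2.18 Å at the transition state. The forecast of 1.95 Å for N3-N6 was 0.23 Å too short.

Two further quantities describe the same structures. The bond orders are of Wiberg's kind, in the IAO basis and the charges are IAO charges, at B3LYP-D3(BJ)/def2-SVP. The two breaking bonds have a C4-N8 bond order of 0.56 at the transition state and an N3-N6 bond order of 0.31. Beside them stand a C4-N2 bond order of 1.94 and an N6-N8 bond order of 2.53. The charges on the nitrogen that stays in the nitrile imine pair N3 with a charge of 0.07 e at the reactant end of the path with N3 with a charge of -0.27 e at the transition state. In the unit that leaves, the calculation pairs N6 with a charge of -0.07 e at the reactant end of the path with N6 with a charge of 0.00 e at the transition state. Its partner atom has N8 with a charge of -0.20 e at the reactant end of the path beside N8 with a charge of -0.04 e at the transition state.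

What moves at the saddle point itself? The motion across it carries a single imaginary frequency of 440i cm-1. Of the stretching of the two breaking bonds in the imaginary mode, C4-N8 makes up 88%. The path runs in one stage, and along the path N3-N6 changes before C4-N8. The two breaking bonds have a synchronicity of 0.87 at the transition state. C4-N8 has made 57% of its change in bond order at the transition state, and N3-N6 has made 75% of its change in bond order. The two breaking bonds have made 66% of their change in bond order on average. The blind forecast that the transition state would be central does not hold: this is a late transition state. On the same geometries the more reliable ωB97M-V/def2-TZVP gives this step a reaction energy of +6.8 kcal/mol.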